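How does the step `O=[CH:4][C@@H:5]1NC[C@@H:8]1[OH:1]>>C1N[CH:5]=[CH:8]1.O=[CH:4][OH:1]` run, and how high is its barrier?

Let us take it slowly, and begin with what the drawing alone tells us. The reactant is built on a four-membered ring with one nitrogen in it. Two neighbouring ring carbons carry the groups that count here. C5 holds the formyl group, whose carbon is C4, and it is also bonded to the ring nitrogen. C8 holds the hydroxyl group, whose oxygen is O1, and it is also bonded to the ring's methylene carbon.

Now compare the two sides of the arrow. The ring stays in `[CH:8]1=[CH:5]NC1`, with a double bond between C5 and C8. C4 parts from the ring and appears in `O=[CH:4][OH:1]`, where it carries O1. Read bond by bond, O1-C4 forms, C5-C4 breaks, O1-C8 breaks, and C8-C5 rises to a double bond. The hydrogen on O1 stays on O1, and the hydrogen on C4 stays on C4. At the transition state the reacting atoms form a ring of four atoms.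

What would one expect from these structures alone? Here is how a forecaster argued. The forecaster reasoned that the aldehyde carbon would be the only electrophilic site and that the hydroxyl group would be a competent nucleophile. It expected O1 to add to C4 as the natural opening move, with electron density pushed onto the carbonyl oxygen. The forecaster reasoned that C5-C4 would give way only once that new bond was substantially formed, and that the electrons developing at C5 would then expel O1 from C8. The forecaster concluded that O1-C4 would change before C5-C4. The forecaster pictured a path that would run in two stages, an addition phase and then a fragmentation phase. The forecaster argued that a four-atom array with no hydrogen shuttled would be electronically disfavoured and expensive. The forecaster judged that the new bond would be largely made at the transition state and the old bonds only partly broken, which would put the geometry about midway along the coordinate.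

Now let us follow the atoms along the calculated path. One convention comes in here: energies are given in electronic energy at B3LYP-D3(BJ)/def2-SVP in the gas phase, unless something else is named, and a barrier is counted from the minimum at the reactant end of the path. Another concerns the bonds: the bond orders are of Wiberg's kind, in the IAO basis.

Keep your eye on O1, with its distances to C4 and C8, and on the bond C5-C4 beside them. 3% into the stretch of the path in which the bonds change, the electronic energy at B3LYP-D3(BJ)/def2-SVP in the gas phase stands at 11.6 kcal/mol above the minimum at the reactant end of the path; O1-C4 is 2.18 Å long (bond order 0.08), C5-C4 is 1.54 Å long (0.94), O1-C8 is 1.44 Å long (0.95).

Where does the transition state lie? The transition state comes at 61% of the stretch of the path in which the bonds change. Now look at the same three bonds there, and set them beside the values you have just read. 61% into the stretch of the path in which the bonds change, the electronic energy at B3LYP-D3(BJ)/def2-SVP in the gas phase stands at 62.4 kcal/mol above the minimum at the reactant end of the path; O1-C4 is 1.58 Å long (bond order 0.69), C5-C4 is 1.79 Å long (0.58), O1-C8 is 2.02 Å long (0.31). The point at 61% of that stretch is not the path's end: its energy stands 56.1 kcal/mol above the minimum at the product end of the path. Next comes a reaction energy in electronic energy between the minima at the two ends of the path at B3LYP-D3(BJ)/def2-SVP in the gas phase that comes to 6.3 kcal/mol.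

How high is the barrier? For the step as a whole the calculation finds a 62.4 kcal/mol barrier in electronic energy above the minimum at the reactant end of the path at B3LYP-D3(BJ)/def2-SVP in the gas phase. Beside it stands a 64.5 kcal/mol barrier in electronic energy above the minimum at the reactant end of the path at ωB97M-V/def2-TZVP//B3LYP-D3(BJ)/def2-SVP in the gas phase. The blind forecast of 58.0 kcal/mol for the barrier in electronic energy above the minimum at the reactant end of the path at B3LYP-D3(BJ)/def2-SVP in the gas phase lies 4.4 kcal/mol under the calculated value. The blind forecast that the transition state would be central holds: judged by how far the bond changes have come, the transition state is central.

Next comes the question of timing. Do the bonds change together or one after the other? Along the path O1-C4 and O1-C8 change together. To place C5-C4 beside them, look at the midpoint of each change. O1-C4 is half changed at 51% of the stretch of the path in which the bonds change; O1-C8 is half changed at 52% of that stretch; C5-C4 is half changed at 66% of that stretch. Then compare the bonds at the saddle point itself. O1-C4 is further along than C5-C4 at the transition state, and at the transition state, O1-C8 is further along than C5-C4. So the forecaster's guess that C5-C4 would give way before O1 left C8 does not hold.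

Now the sequence. The blind forecast that O1-C4 would change before C5-C4 along the path has the numbers leaning in its favour: they put O1-C4 ahead, though not by enough on every measure for a firm call. As for the shape of the path, the forecast that the path would run in two stages does not hold: the path runs in one stage.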